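At the reactant end of the path no bond has started to change, and the starting materials are still two separate molecules. The reaction as drawn is `C=C/[CH:4]=[N+:9](/C)[O-:5].C1[CH:2]=[CH:1]1>>C=C[C@H:4]1[N:9](C)[O:5][C@H:1]2C[C@@H:2]12`. The step drawn here, read from left to right, is a 1,3-dipolar cycloaddition of a nitrone to an alkene.

Take the nitrone atom by atom, as `C=C/[CH:4]=[N+:9](/C)[O-:5]`. C4 is its carbon end. It carries one hydrogen and a vinyl group, and a double bond joins it to N9. N9 carries the formal positive charge, a methyl group and O5, and O5 carries the formal negative charge. The vinyl group puts a carbon-carbon double bond right next to C4, and the methyl group sits directly on N9. Neither group has a bond on the list of changes, and both are still in place in the product.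

The alkene is `C1[CH:2]=[CH:1]1`, a ring of three carbons. C1 and C2 are the two ends of its double bond, and each has one hydrogen. The third ring carbon is a methylene group, bonded to both C1 and C2, so each alkene carbon has that group as a direct neighbour.

Now the changes between the two ends of the path. Two bonds form. C4-C2 joins the carbon end of the nitrone to one alkene carbon, and O5-C1 joins the nitrone oxygen to the other. C4-N9 drops to a single bond. C2-C1 drops to a single bond and remains part of the ring of three carbons. N9-O5 is drawn as a single bond on both sides of the reaction, and the formal charges on N9 and O5 are gone in the product.

The product is `C=C[C@H:4]1[N:9](C)[O:5][C@H:1]2C[C@@H:2]12`. The atoms C4, N9, O5, C1 and C2 are closed into a ring by the new bonds, and this ring shares C2-C1 with the ring of three carbons. C4 now carries the vinyl group, one hydrogen, N9 and C2, and N9 keeps its methyl group. The drawing gives a defined stereochemistry at C4, C1 and C2. At the saddle point the reacting atoms form a ring of five atoms, and the arrangement is exo.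

How far a bond has come means the share that it has made of its change in Wiberg bond order between the path's two ends; energies are electronic, at B3LYP-D3(BJ)/def2-SVP, in the gas phase, counted from the complex of the two partners. The barrier comes to 11.7 kcal/mol, the reaction energy to -38.7 kcal/mol. The saddle point has C4-C2 at 2.32 Å (bond order 0.29) and O5-C1 at 2.13 Å (bond order 0.31). There the two forming bonds have come 30% of their way on the mean; in its class, 415 steps computed alike, the median is 39% and eight of ten lie between 30% and 42%: this step lies at the lower edge of that span, within a point of its end. Of these steps the half with a reaction energy of -20.9 kcal/mol or under has its saddle points at a median of 37%, the other half at 41%: in this class the bonds have come less far at the saddle points of the more downhill steps; this step is of the more downhill half. Over 87 classes computed alike the classes' saddle points lie at a median of 27% in the most downhill third of the classes, by their median reaction energies (-107.9 kcal/mol to -31.5 kcal/mol), of 39% in the middle third and of 51% in the third at the uphill end (-9.5 kcal/mol to +39.7 kcal/mol); this step's class, at -20.9 kcal/mol, stands in the middle third; for related steps textbooks know this direction, the more downhill the earlier the saddle point, as the Hammond postulate. Eight of ten or more of the steps of this step's class keep within 9 points of its median; allow for as much on a next step of the class; less far the more downhill that next step is.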